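I keep seeing several numbers quoted as the barrier of one saddle point, so which one is the barrier of this step?

Let's look at what sits on the reacting atoms in `C/[CH:5]=[CH:1]/Cl.Fc1cc(F)cc([C:10](=[O:4])[O:8][OH:7])c1>>C[C@@H:5]1[C@@H:1](Cl)[O:7]1.Fc1cc(F)cc([C:10]([OH:4])=[O:8])c1`. In the alkene, C1 carries a chlorine, C5 carries a methyl group, and a double bond joins the two. In the peracid, O7 carries H7 and is bonded to O8. O8 is bonded to the carbonyl carbon C10, whose other oxygen is O4, and C10 is attached to a ring with two fluorines.

Now read across the arrow. C5-O7 forms, C1-O7 forms and H7-O4 forms, while O7-H7 breaks and O7-O8 breaks. C5-C1 drops to a single bond, O8-C10 rises to a double bond and C10-O4 drops to a single bond. The alkene ends up in a three-membered ring.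

As drawn, from left to right, this step is an epoxidation of an alkene by a peracid (the Prilezhaev reaction).

So what is open? How high is the saddle point? High above what: the two separated molecules, or the complex they form? And does the number stay put when the level of theory or the medium changes?

We need a convention before any energy. Energies are given in electronic energy at ωB97M-V/def2-TZVP//B3LYP-D3(BJ)/def2-SVP in the gas phase, unless something else is named, and a barrier is counted from the separated molecules. On that convention, the step has a barrier in electronic energy above the separated molecules at ωB97M-V/def2-TZVP//B3LYP-D3(BJ)/def2-SVP in the gas phase that comes to 23.6 kcal/mol.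

Now take the starting point. The minimum at the reactant end of the path is the complex of the two molecules, and it offers a second zero. Counting from that complex, the same saddle point has a barrier in electronic energy above the complex of the two partners at ωB97M-V/def2-TZVP//B3LYP-D3(BJ)/def2-SVP in the gas phase that comes to 27.3 kcal/mol. The level that produced the geometries has its own figure, a barrier in electronic energy above the separated molecules at B3LYP-D3(BJ)/def2-SVP in the gas phase that comes to 12.0 kcal/mol. Counted from the complex of the two partners the barrier in electronic energy at B3LYP-D3(BJ)/def2-SVP in the gas phase is 5.7 kcal/mol higher than counted from the separated molecules. Keep basis-set superposition in mind: with a double-zeta basis, partners that sit close use each other's basis functions, so the complex and the saddle point both come out a few kcal/mol too low relative to the separated molecules.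

Next, hold the structures and change the method for the energy. Side by side, keeping the structures of the saddle point and of the minima on both sides as B3LYP-D3(BJ)/def2-SVP gave them, the barrier in electronic energy above the separated molecules in the gas phase is 12.0 kcal/mol at B3LYP-D3(BJ)/def2-SVP, 15.6 kcal/mol at B3LYP/6-31G(d), 26.0 kcal/mol at M06-2X/6-31G(d), 15.6 kcal/mol at PBE0-D3(BJ)/def2-SVP and 23.6 kcal/mol at ωB97M-V/def2-TZVP. Each shift can also be stated against the level of the geometries. In electronic energy in the gas phase, the change from B3LYP-D3(BJ)/def2-SVP to B3LYP/6-31G(d)//B3LYP-D3(BJ)/def2-SVP raises the barrier, counted from the separated molecules, by 3.6 kcal/mol. Turning to the next level, in electronic energy in the gas phase, the change from B3LYP-D3(BJ)/def2-SVP to PBE0-D3(BJ)/def2-SVP//B3LYP-D3(BJ)/def2-SVP raises the barrier, counted from the separated molecules, by 3.6 kcal/mol. The remaining comparison is this one: in electronic energy in the gas phase, the change from B3LYP-D3(BJ)/def2-SVP to M06-2X/6-31G(d)//B3LYP-D3(BJ)/def2-SVP raises the barrier, counted from the separated molecules, by 14.0 kcal/mol.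

Last comes the medium, where each solvent appears with two continuum models. Going from the gas phase to a conductor-like polarizable continuum model of acetonitrile at B3LYP-D3(BJ)/def2-SVP, in electronic energy, lowers the barrier, counted from the separated molecules, by 1.9 kcal/mol. With the second model of that solvent, going from the gas phase to the SMD (solvation model based on density) continuum model of acetonitrile at B3LYP-D3(BJ)/def2-SVP, in electronic energy, lowers the barrier, counted from the separated molecules, by 1.1 kcal/mol. The other solvent comes next. Going from the gas phase to a conductor-like polarizable continuum model of toluene at B3LYP-D3(BJ)/def2-SVP, in electronic energy, moves the barrier, counted from the separated molecules, by 0.9 kcal/mol, which counts as about the same. With its second model, going from the gas phase to the SMD (solvation model based on density) continuum model of toluene at B3LYP-D3(BJ)/def2-SVP, in electronic energy, moves the barrier, counted from the separated molecules, by 0.2 kcal/mol, which counts as about the same.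

And where does the step lead? The path has a reaction energy in electronic energy between the minima at the two ends of the path at B3LYP-D3(BJ)/def2-SVP in the gas phase that comes to -60.0 kcal/mol. It also has a reaction energy in electronic energy between the minima at the two ends of the path at ωB97M-V/def2-TZVP//B3LYP-D3(BJ)/def2-SVP in the gas phase that comes to -59.3 kcal/mol.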